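Which bonds change in `O[C:9](O)=[O:2].C=CC(O)[CH3:7]>>C=CC(O)[CH2:7][C:9](O)(O)[OH:2]`, and where does the barrier of this step stand among the steps of its class?

Start with the bonds that have to be made and broken. In this one step C9-C7 forms, O2-H7 forms, C7-H7 breaks, and C9-O2 drops to a single bond. By its class are meant the steps of two public data sets, computed anew, that share its pattern of bonds formed, broken and changed in order between the same elements.

Now take each molecule as drawn. The first partner is carbonic acid: one carbon, C9, carrying two hydroxyl groups and a double bond to the oxygen O2. C9 bears no hydrogen and no other carbon, and O2 is bonded to C9 alone.

The second partner is a secondary alcohol with a chain of four carbons. One carbon of that chain bears a hydroxyl group, a hydrogen, a vinyl group and a methyl group. The carbon of that methyl group is C7, and H7 is one of its three hydrogens. The hydroxyl group and the vinyl group stand on the carbon next to C7, and their bonds are the same on both sides of the arrow. The two hydroxyl groups on C9 likewise stay as drawn.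

The reacting atoms C9, O2, H7 and C7 form a ring of four atoms at the saddle point.

The product is new in two bonds, C9-C7 and O2-H7. C9 now bears three hydroxyl groups and the carbon C7, all by single bonds, with O2 as one of the three hydroxyl oxygens. C7 is now a methylene carbon with two hydrogens, joined to C9 and to the carbon that bears the alcohol's hydroxyl and vinyl groups.

Gas phase, electronic energies, barriers from the separated molecules; the geometries come from B3LYP-D3(BJ)/def2-SVP. 80.3 kcal/mol at M06-2X/def2-TZVP, 80.8 kcal/mol at ωB97M-V/def2-TZVP: this step's barrier moves by +0.5 kcal/mol between the two. The 89 steps of its class computed alike show +0.6 kcal/mol in the median for that change, eight of ten between -0.9 kcal/mol and +1.2 kcal/mol: this step lies inside that span. What to allow for on a next step of this class computed alike: 1.5 kcal/mol around the barrier at M06-2X/def2-TZVP with the class's median added, as in eight of ten or more of these steps. This step's own sum, 80.9 kcal/mol, misses its barrier at ωB97M-V/def2-TZVP by 0.1 kcal/mol: within the allowance; taken as it is, the barrier at M06-2X/def2-TZVP misses that at ωB97M-V/def2-TZVP by 0.5 kcal/mol; this step is one of the 89 steps counted.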